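The forecaster reasoned from two drawn structures, the list of bonds that change, the level and the medium, and it reasoned with no number of the calculation in view. The step as drawn is `[CH3:1][OH:5].C/[CH:4]=[N:7]/c1ccc(OC(F)(F)F)cc1>>[CH2:1]=[O:5].C[CH2:4][NH:7]c1ccc(OC(F)(F)F)cc1`. As drawn, from left to right, this step is an uncatalysed transfer of two hydrogens from an alcohol to an imine. Partner A is `[CH3:1][OH:5]`, which bears C1, H1, O5 and H5, and partner B is `C/[CH:4]=[N:7]/c1ccc(OC(F)(F)F)cc1`, which bears C4 and N7.

What do the drawings say must happen? C1 of partner A carries H1 and is joined to O5, and O5 carries H5. Partner B has a double bond between C4 and N7. C4 bears a methyl group, and N7 bears an aryl ring with a trifluoromethoxy group at the para position. H1 has to leave C1 for C4, and H5 has to leave O5 for N7. H1-C4 and H5-N7 form, while H1-C1 and O5-H5 break. C1-O5 rises to a double bond, and C4-N7 drops to a single bond.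

Which part of this should carry the cost? The forecaster reasoned that methanol would be a poor hydride donor, since the carbonyl forming from it would be formaldehyde, the least stabilised aldehyde. It expected the shift of H1 to carry the main cost. The forecaster thought the motion of H5 between O5 and N7 would be easy. The forecaster argued that the trifluoromethoxy group would make C4 a better hydride acceptor and should lower the barrier somewhat. The forecaster judged that these points would fix a figure for the barrier.

Where should H1 stand at the saddle point? H1 would lie roughly midway between C1 and C4, and both partial bonds should be stretched well beyond normal lengths. The forecaster reasoned that H1-C1 would be slightly shorter than H1-C4 because the step should not release energy, but that reason is mistaken: by the Hammond postulate, it is a release of energy that favours a shorter breaking bond. Overall the forecaster expected a central transition state.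

Now the calculation, and the energy of the two ends of the path. Unless something else is named, an energy here is an electronic energy at ωB97M-V/def2-TZVP on geometries from B3LYP-D3(BJ)/def2-SVP in the gas phase, and a barrier is counted from the complex of the two partners. The step comes out with a -0.1 kcal/mol reaction energy in electronic energy between the minima at the two ends of the path at ωB97M-V/def2-TZVP//B3LYP-D3(BJ)/def2-SVP in the gas phase.

What does the saddle point cost? On the geometries optimised at B3LYP-D3(BJ)/def2-SVP, the saddle point's and those of the minima on both sides, the barrier in electronic energy above the complex of the two partners in the gas phase comes to 31.2 kcal/mol at B3LYP-D3(BJ)/def2-SVP, 33.0 kcal/mol at B3LYP-D3(BJ)/def2-TZVP, 37.1 kcal/mol at M06-2X/def2-TZVP, 29.3 kcal/mol at PBE0-D3(BJ)/def2-SVP and 37.2 kcal/mol at ωB97M-V/def2-TZVP. The blind forecast of 42.0 kcal/mol for the barrier in electronic energy above the complex of the two partners at ωB97M-V/def2-TZVP//B3LYP-D3(BJ)/def2-SVP in the gas phase came out 4.8 kcal/mol too high.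

Which partner pays for reaching the saddle point? The electronic distortion energy of partner B at B3LYP-D3(BJ)/def2-SVP in the gas phase, 9.5 kcal/mol, is smaller than that of partner A, 63.5 kcal/mol. Against that distortion stands an electronic interaction energy of -54.4 kcal/mol between the two distorted partners at the transition state at B3LYP-D3(BJ)/def2-SVP in the gas phase. For the frontier orbitals, the gap from the HOMO of partner A to the LUMO of partner B at B3LYP-D3(BJ)/def2-SVP, 6.0 eV, is smaller than the gap from the HOMO of partner B to the LUMO of partner A at B3LYP-D3(BJ)/def2-SVP, 7.9 eV.

How long are the two bonds to H1? The path ends with H1-C4 measuring 1.11 Å at the product end of the path, and the optimised saddle point has H1-C4 measuring 1.52 Å at the transition state. The forecast of 1.42 Å for H1-C4 came out 0.10 Å too short, which counts as a hit. On the other side of H1, the path opens with H1-C1 measuring 1.11 Å at the reactant end of the path, and the saddle point has H1-C1 measuring 1.28 Å at the transition state. The forecast of 1.38 Å for H1-C1 came out 0.10 Å too long, which counts as a hit.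

What of H5, the other hydrogen on the move? The path opens with O5-H5 measuring 0.98 Å at the reactant end of the path and ends with H5-N7 measuring 1.02 Å at the product end of the path. Between these stands the saddle point with O5-H5 measuring 1.38 Å at the transition state and H5-N7 measuring 1.14 Å.

Bond orders and charges come next. Bond orders are Wiberg bond orders in the IAO basis and charges are IAO charges, at B3LYP-D3(BJ)/def2-SVP. How much charge has passed from one partner to the other? The saddle point has a net charge of -0.01 e on partner A at the transition state and a net charge of 0.01 e on partner B at the transition state. On C1 the path opens with -0.16 e on C1 at the reactant end of the path, and the saddle point has -0.04 e on C1 at the transition state.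

How far has each bond come at the saddle point? Of the two bonds that break, the bond order of H1-C1 at the transition state, 0.59, is larger than that of O5-H5, 0.28. Of the two that form, the bond order of H5-N7 at the transition state, 0.61, is larger than that of H1-C4, 0.34. Between the heavy atoms stand a bond order of 1.32 for C1-O5 at the transition state and a bond order of 1.36 for C4-N7. Around H1, H1-C4 has covered 36% of the way to its product bond order, and H1-C1 has covered 38% of the way to its product bond order. At the transition state, H1-C1 and H1-C4 are about equally far along. Around H5, H5-N7 has covered 66% of the way to its product bond order at the transition state, and O5-H5 has covered 67% of the way to its product bond order. At the transition state, O5-H5 and H5-N7 are about equally far along. At the transition state, H5-N7 is further along than H1-C4.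

What is the look of the transition state as a whole? The four forming and breaking bonds have made 52% of their change in bond order on average at the transition state. Along the path the bonds change in one stage. The blind forecast that the transition state would be central holds: the transition state is central.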